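Notes to self, groups first, straight off the drawing: `C/[N:1]=[N+:7](\C)[N-:8]C(=O)C(F)(F)F.COC[CH:6]=[CH2:9]>>COC[C@@H:6]1[N:8](C(=O)C(F)(F)F)[N:7](C)[N:1](C)[CH2:9]1`. As drawn, from left to right, this step is a 1,3-dipolar cycloaddition of an azimine to an alkene.

The azimine is an open chain of three nitrogens, N1, N7 and N8, with N7 in the middle. N1 carries a methyl group and is drawn double-bonded to N7. N7 carries a second methyl group and has the formal positive charge. N8 has the formal negative charge and carries a trifluoroacetyl group, bonded through its carbonyl carbon, with the three fluorines on the carbon next to that carbonyl. The other molecule is an alkene. C6 carries one hydrogen and the methoxymethyl group, and C9 is a bare methylene end.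

On the product side the two molecules are one ring. N1-C9 forms, joining the methyl-bearing end of the nitrogen chain to the methylene end. N8-C6 forms, joining the acylated nitrogen to the carbon with the methoxymethyl group. The drawn ring is five-membered, running C6, N8, N7, N1, C9 and back to C6: three nitrogens in a row and two carbons. N1-N7 drops to a single bond, and C9-C6 drops to a single bond. No atom pair comes apart as drawn. The product has no formal charges, and N1, N7 and N8 each have three single bonds. C6 now has four different neighbours: hydrogen, N8, C9 and the methoxymethyl carbon. The product is drawn with one configuration at that centre.

A reaction energy is the difference between the separate, relaxed molecules of the two sides; electronic energies in the gas phase are used throughout; both levels are run on one set of geometries, from B3LYP-D3(BJ)/def2-SVP. This step's reaction energy reads -42.1 kcal/mol at B3LYP/def2-SVP and -51.5 kcal/mol at B3LYP-D3(BJ)/def2-SVP; that is a shift of -9.4 kcal/mol. Within the class, over 232 counted steps, the shift has a median of -9.4 kcal/mol, eight of ten from -10.9 kcal/mol to -7.8 kcal/mol; among those counted, this step lies inside that span. As to a further step of the class, the estimate of the reaction energy at B3LYP-D3(BJ)/def2-SVP is the value at B3LYP/def2-SVP less 9.4 kcal/mol, give or take 1.6 kcal/mol (how far the span above reaches from its median); the margin tells how well the one level can stand in for the other in this class, not how accurate either is. On this step -42.1 kcal/mol less 9.4 kcal/mol gives -51.5 kcal/mol, which is the value computed at B3LYP-D3(BJ)/def2-SVP to the tenth.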